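The groups at the reacting atoms can be read straight off the drawing, `C[N:7]([SiH3:4])[C:9](c1cc(F)cc(F)c1)=[O:2]>>C/[N:7]=[C:9](\c1cc(F)cc(F)c1)[O:2][SiH3:4]`: N7 carries a methyl group and a silyl group, and its third bond goes to the carbonyl carbon C9, which also bears an aryl ring. As drawn, from left to right, this step is a 1,3-shift of a silyl group from nitrogen to oxygen.

The starting molecule is a neutral amide, with no formal charge on any atom. N7 has three neighbours, the methyl carbon, Si4 and C9, and no hydrogen. Si4 is bonded to N7 and three hydrogens, with no alkyl group on silicon. C9 also has three neighbours: N7, O2 through a double bond, and the aryl ring. O2 is bonded to C9 alone. The aryl ring is a benzene ring with two fluorine atoms, each meta to C9, so one ring carbon bearing hydrogen lies between the two fluorine-bearing carbons, and both positions ortho to C9 carry hydrogen.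

Four bonds change in this step. Si4-O2 forms. Si4-N7 breaks. N7-C9 rises to a double bond. C9-O2 drops to a single bond. The methyl group remains on N7, the aryl ring on C9, the three hydrogens on Si4, and both fluorine atoms on the ring.

The product is a silyl imidate. New in it are the silicon-oxygen bond, with O2 now bearing C9 and Si4, and the carbon-nitrogen double bond, with N7 now bearing the methyl group and no silicon. As drawn, the methyl group and the aryl ring lie on the same side of that double bond.

Both barriers count from the reactant at its lowest located minimum, at B3LYP-D3(BJ)/def2-SVP in the gas phase, with geometries and harmonic frequencies of that level; in this class one molecule passes through the saddle point. The energy that vibrations keep at absolute zero, the zero-point energy, differs between starting point and saddle point: that difference is added. The barrier goes from 12.2 kcal/mol in electronic energy to 11.8 kcal/mol with zero-point energy: by -0.4 kcal/mol. In the 104 reactions counted for this class the median correction is -0.5 kcal/mol, four in five from -0.8 kcal/mol to -0.3 kcal/mol. Taking 0.5 kcal/mol off the electronic barrier of each of these reactions gave the one with zero-point energy to within 0.3 kcal/mol in at least four cases in five: the margin to keep. For this reaction the median correction gives 11.7 kcal/mol, the computed barrier 11.8 kcal/mol: a gap of 0.1 kcal/mol, inside the margin.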